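The question is which bonds change when `[CH2:4]=[CH:7]/[CH:8]=[CH:9]/[N+](=O)[O-]` meets `[CH2:2]=[CH:6]C(=O)OCC#N`, and what can be said of the barrier of this step.

In the first molecule, a chain of four carbons, the nitro group sits directly on C9, and C9 is double-bonded to C8. C8 is joined by a single bond to C7, and C7 is double-bonded to C4, a methylene end with no substituent. In the second molecule the ester group sits directly on C6, and C6 is double-bonded to C2, again a methylene end. The ester oxygen carries a cyanomethyl group, and none of its atoms is a reacting atom. The reaction as drawn is `O=[N+]([O-])/[CH:9]=[CH:8]/[CH:7]=[CH2:4].N#CCOC(=O)[CH:6]=[CH2:2]>>N#CCOC(=O)[C@H:6]1[C@H:9]([N+](=O)[O-])[CH:8]=[CH:7][CH2:4][CH2:2]1`. The step drawn here, read from left to right, is a Diels-Alder reaction.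

The diene is the chain C9, C8, C7, C4, and its two ends, C9 and C4, take up the new bonds. C4-C2 forms between the two methylene ends. C9-C6 forms between the carbon bearing the nitro group and the carbon bearing the ester group. Each of C4-C7, C8-C9 and C2-C6 drops to a single bond, and C7-C8 rises to a double bond. The transition state is exo, with the ester carbonyl group s-cis to the C2-C6 double bond, and in it the reacting atoms form a ring of six atoms.

What is new in the product `N#CCOC(=O)[C@H:6]1[C@H:9]([N+](=O)[O-])[CH:8]=[CH:7][CH2:4][CH2:2]1` is a six-membered carbon ring. C9 now bears the nitro group and C6 the ester group, on neighbouring ring atoms, each a drawn stereocentre with one hydrogen, and C4 and C2 are now neighbouring methylene groups.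

Both barriers are electronic energies in the gas phase, counted from the separated molecules, on geometries from B3LYP-D3(BJ)/def2-SVP. -10.8 kcal/mol: by so much this step's barrier moves from B3LYP/def2-SVP, 17.9 kcal/mol, to B3LYP-D3(BJ)/def2-SVP, 7.1 kcal/mol. Among the 3,831 steps of its class computed alike the median move is -10.5 kcal/mol; between -12.3 kcal/mol and -9.0 kcal/mol lie eight of ten: this step lies inside that span. What to allow for on a next step of this class computed alike: 1.8 kcal/mol around the barrier at B3LYP/def2-SVP with the class's median added, as in eight of ten or more of these steps. On this step itself 17.9 kcal/mol with the median added gives 7.4 kcal/mol, 0.3 kcal/mol from the 7.1 kcal/mol at B3LYP-D3(BJ)/def2-SVP: within that allowance.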